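In `C/[CH:10]=[CH:8]/Br.O=[N+]([O-])c1cccc([C:7](=[O:4])[O:1][OH:9])c1>>C[C@@H:10]1[C@@H:8](Br)[O:9]1.O=[N+]([O-])c1cccc([C:7]([OH:4])=[O:1])c1`, the alkene carbon C10 carries a methyl group and one hydrogen, the alkene carbon C8 carries a bromine atom and one hydrogen, and the terminal peroxy oxygen O9 of the peracid carries H9.

The step drawn here, read from left to right, is an epoxidation of an alkene by a peracid (the Prilezhaev reaction).

The alkene on the left is a three-carbon chain with its double bond, C10-C8, at the brominated end, drawn with the methyl group and the bromine on opposite sides. The peracid on the left is built on a benzene ring with a nitro group and, meta to it, the carbon C7. C7 is double-bonded to O4 and single-bonded to O1, and O1 is joined to O9 by the oxygen-oxygen bond O9-O1. Two molecules stand on the right. One is an epoxide, a three-membered ring of C10, C8 and O9, in which both ring carbons are drawn as stereocentres. The other is the carboxylic acid on the same nitro-substituted ring, with O1 as the carbonyl oxygen on C7 and O4 as the hydroxyl oxygen bearing H9. Three bonds form: C10-O9 and C8-O9, which close the ring, and H9-O4. Two bonds break: O9-H9 and O9-O1. C10-C8 drops to a single bond, O1-C7 rises to a double bond, and C7-O4 drops to a single bond.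

Reaction energies are differences between the separate, relaxed molecules of the two sides; both levels are run on one set of geometries, from B3LYP-D3(BJ)/def2-SVP; the comparison is of electronic energies in the gas phase.

This step's reaction energy reads -51.3 kcal/mol at B3LYP-D3(BJ)/def2-SVP and -48.9 kcal/mol at B3LYP-D3(BJ)/def2-TZVP: the reaction energy shifts by +2.4 kcal/mol.

For this class (503 counted steps), shifts run from +2.3 kcal/mol to +3.4 kcal/mol in eight cases of ten, with a median of +2.8 kcal/mol; this step, one of those counted, lies inside that span.

On a further step of the class, add 2.8 kcal/mol to its reaction energy at B3LYP-D3(BJ)/def2-SVP to estimate the one at B3LYP-D3(BJ)/def2-TZVP, give or take 0.6 kcal/mol, as far as that span reaches from the median; that margin is on the change of level alone.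

Applied to this step, the rule turns -51.3 kcal/mol into -48.5 kcal/mol (plus 2.8 kcal/mol); the value computed at B3LYP-D3(BJ)/def2-TZVP is -48.9 kcal/mol; 0.4 kcal/mol apart, inside the margin.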